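`C[C:8]#[N+:9][CH2-:2].C[C:1]#[C:3]c1ccco1`

Notes to self on this step. Two bonds have to be made, C8-C3 and C2-C1, and the drawing shows none that breaks. Whole reaction as drawn: `C[C:8]#[N+:9][CH2-:2].C[C:1]#[C:3]c1ccco1>>C[C:8]1=[N:9][CH2:2][C:1](C)=[C:3]1c1ccco1`. As drawn, from left to right, this step is a 1,3-dipolar cycloaddition of a nitrile ylide to an alkyne.

Read the partners atom by atom. In `C[C:8]#[N+:9][CH2-:2]` the chain runs from a methyl group to C8, then by a triple bond to N9, then on to C2, a methylene end. N9 carries the formal positive charge and C2 the formal negative one. In `C[C:1]#[C:3]c1ccco1` a triple bond joins C1, which bears a methyl group, to C3, which bears the furan ring. So C8 pairs with C3, and C2 pairs with C1.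

The product `C[C:8]1=[N:9][CH2:2][C:1](C)=[C:3]1c1ccco1` has a five-membered ring with one nitrogen and four carbons. C3-C1 is a triple bond in the alkyne and a double bond in this drawn product. N9 is now doubly bonded to C8, N9 and C2 carry no formal charge, the methyl groups stay on C8 and C1, and the furan ring stays on C3. Both new bonds end up in that ring, so these two distances are the things to watch along the path.

Conventions for the numbers from here on. The level is B3LYP-D3(BJ)/def2-SVP in the gas phase and the energies are given in electronic energy, unless something else is named; a barrier is counted from the complex of the two partners. Bond orders are Wiberg bond orders in the IAO basis and charges are IAO charges.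

Take the pair C8-C3 and C2-C1. 26% into the stretch of the path in which the bonds change, the electronic energy at B3LYP-D3(BJ)/def2-SVP in the gas phase stands at 11.5 kcal/mol above the complex of the two partners; C8-C3 is 2.54 Å long (bond order 0.15), C2-C1 is 2.58 Å long (0.16).

Where in that stretch does the transition state lie? The transition state comes at 29% of the stretch of the path in which the bonds change.

How high is that saddle point? The calculation gives an 11.6 kcal/mol barrier in electronic energy above the complex of the two partners at B3LYP-D3(BJ)/def2-SVP in the gas phase. Right beside it stands a 12.9 kcal/mol barrier in electronic energy above the complex of the two partners at ωB97M-V/def2-TZVP//B3LYP-D3(BJ)/def2-SVP in the gas phase.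

How far have the bond changes come at the transition state? Judged by how far the bond changes have come at the transition state, 17% on average (under 40% early, over 60% late), the transition state is early; the per cent of the stretch says where it lies on the way, which is another measure. Along the path the bonds change in one stage.

Back to C8-C3 and C2-C1, the two bonds that close the ring. 51% into the stretch of the path in which the bonds change, the electronic energy at B3LYP-D3(BJ)/def2-SVP in the gas phase stands at 4.3 kcal/mol above the complex of the two partners; C8-C3 is 2.28 Å long (bond order 0.43), C2-C1 is 2.17 Å long (0.50).

At 51% of that stretch the path is not yet at its end: the energy there lies 90.5 kcal/mol above the minimum at the product end of the path. The step carries a reaction energy in electronic energy between the minima at the two ends of the path at B3LYP-D3(BJ)/def2-SVP in the gas phase that comes to -86.2 kcal/mol.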